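`CS(=O)(=O)[N:8]=[N+:4]=[N-:9].C/[CH:2]=[CH:1]\CC#N`

We have two bonds to make on this board, N8-C1 and N9-C2, and the reaction as drawn is `CS(=O)(=O)[N:8]=[N+:4]=[N-:9].C/[CH:2]=[CH:1]\CC#N>>CS(=O)(=O)[N:8]1[N:4]=[N:9][C@H:2](C)[C@@H:1]1CC#N`. As drawn, from left to right, this step is a 1,3-dipolar cycloaddition of an azide to an alkene. Let us read the structures slowly. The chain of three nitrogens runs N8, N4, N9. N8 carries the methylsulfonyl group, N4 in the middle has the formal plus charge, and N9 at the end has the formal minus charge. On the alkene, C2 carries the methyl group and C1 carries a methylene with the cyano group on it. Each of C1 and C2 has one hydrogen on both sides of the arrow. N8 joins C1 and N9 joins C2, so a ring of five atoms closes, with N4 in it. Nothing leaves: every atom on the left of the arrow stands in the one molecule on the right. Other bonds change in the drawing too. C1-C2 drops to a single bond. N8-N4 drops to a single bond. N4 and N9 are drawn doubly bonded on both sides of the arrow.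

To follow this along the path we need our conventions on the board. The level is B3LYP-D3(BJ)/def2-SVP in the gas phase, the energies are given in electronic energy and a barrier is counted from the complex of the two partners, unless something else is named. By bond order is meant the Wiberg bond order in the IAO basis, by charge the IAO charge.

The atoms to watch are N8 and C1, and N9 and C2. The point at 23% of the stretch of the path in which the bonds change has an electronic energy at B3LYP-D3(BJ)/def2-SVP in the gas phase of 16.7 kcal/mol above the complex of the two partners, with 2.34 Å for N8-C1 (bond order 0.13), 2.38 Å for N9-C2 (0.16).

Where does the transition state lie? The transition state lies at 44% of the stretch of the path in which the bonds change.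

How high is that saddle point? The calculation has a barrier that comes to 19.4 kcal/mol above the complex of the two partners, in electronic energy at B3LYP-D3(BJ)/def2-SVP in the gas phase. Beside it stands a barrier that comes to 23.9 kcal/mol above the complex of the two partners, in electronic energy at ωB97M-V/def2-TZVP//B3LYP-D3(BJ)/def2-SVP in the gas phase.

How far have the two forming bonds come at the transition state? The two forming bonds have made 34% of their change in bond order at the transition state, on average: by that measure (under 40% early, over 60% late) it is early; where it lies on the way, in per cent of the stretch, is another measure. Along the path the bonds change in one stage.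

We turn again to N8 and C1, and to N9 and C2. The point at 98% of the stretch of the path in which the bonds change has an electronic energy at B3LYP-D3(BJ)/def2-SVP in the gas phase of 9.7 kcal/mol below the complex of the two partners, with 1.61 Å for N8-C1 (bond order 0.87), 1.53 Å for N9-C2 (0.95). At 98% of that stretch the path is not yet at its end: the energy there lies 10.5 kcal/mol above the minimum at the product end of the path. The whole step comes out with a -20.2 kcal/mol reaction energy between the minima at the two ends of the path, in electronic energy at B3LYP-D3(BJ)/def2-SVP in the gas phase.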